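What is the barrier of this step, and what number does it take in each kind of energy that the calculation offers?

The ring in which the bonds change holds six atoms, and they come from the two molecules of this reaction: `C[Si](C)(C)O[C:4]([CH:6]=[CH2:1])=[CH2:2].FC(F)[CH:9]=[O:8]>>C[Si](C)(C)O[C:4]1=[CH:6][CH2:1][C@H:9](C(F)F)[O:8][CH2:2]1`. Four of them, C1, C6, C4 and C2, belong to the diene `[CH2:1]=[CH:6][C:4](=[CH2:2])O[Si](C)(C)C`, which carries its trimethylsilyloxy group on C4. The other two, C9 and O8, are the carbonyl carbon and the carbonyl oxygen of the aldehyde `[O:8]=[CH:9]C(F)F`, which carries its difluoromethyl group on C9. As drawn, from left to right, this step is a hetero-Diels-Alder reaction of a diene with a heterodienophile. Two bonds form, C1-C9 and C2-O8. C1-C6, C4-C2 and C9-O8 each drop to a single bond, and C6-C4 rises to a double bond. The transition state is exo, with difluoromethyl as the reference group.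

How high does this saddle point stand above the two separate molecules? And what becomes of that figure at each stage on the way from the bare energy to a free energy? The setting, unless another is named: electronic energy, ωB97M-V/def2-TZVP//B3LYP-D3(BJ)/def2-SVP, the gas phase, with a barrier measured from the separated molecules. For this saddle point the calculation arrives at a barrier that comes to 20.8 kcal/mol in electronic energy above the separated molecules at ωB97M-V/def2-TZVP//B3LYP-D3(BJ)/def2-SVP in the gas phase. Zero-point energy is the next stage, with a barrier that comes to 23.2 kcal/mol in electronic energy with zero-point energy above the separated molecules at ωB97M-V/def2-TZVP//B3LYP-D3(BJ)/def2-SVP in the gas phase. Enthalpy then yields a barrier that comes to 21.9 kcal/mol in enthalpy above the separated molecules at ωB97M-V/def2-TZVP//B3LYP-D3(BJ)/def2-SVP in the gas phase. The harmonic treatment of free energy comes next and brings a barrier that comes to 38.0 kcal/mol in free energy (harmonic, 1 atm) above the separated molecules at ωB97M-V/def2-TZVP//B3LYP-D3(BJ)/def2-SVP in the gas phase.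

The treatment of low modes after Grimme places each vibration's entropy between that of a harmonic oscillator and that of a free rotor, closer to the rotor the softer the vibration, and it leaves zero-point energy and enthalpy harmonic. With this treatment the saddle point stands at a barrier that comes to 38.2 kcal/mol in free energy (low modes after Grimme, 1 atm) above the separated molecules at ωB97M-V/def2-TZVP//B3LYP-D3(BJ)/def2-SVP in the gas phase.

The standard state is the remaining choice. The harmonic treatment with the other standard state yields a barrier that comes to 36.1 kcal/mol in free energy (harmonic, 1 M) above the separated molecules at ωB97M-V/def2-TZVP//B3LYP-D3(BJ)/def2-SVP in the gas phase. The treatment after Grimme with that standard state yields a barrier that comes to 36.3 kcal/mol in free energy (low modes after Grimme, 1 M) above the separated molecules at ωB97M-V/def2-TZVP//B3LYP-D3(BJ)/def2-SVP in the gas phase.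

Where does the step lead? The step shows a -28.9 kcal/mol reaction energy in electronic energy between the minima at the two ends of the path at ωB97M-V/def2-TZVP//B3LYP-D3(BJ)/def2-SVP in the gas phase. The calculation also reports a -26.2 kcal/mol reaction energy in electronic energy between the minima at the two ends of the path at B3LYP-D3(BJ)/def2-SVP in the gas phase.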